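A: Here is the step as drawn: `c1cc2c(cn1)nc(C1CCCC1)n[n:2]2.[Br:7][CH2:6]c1ccc(F)cc1>>[CH2:6]([n+:2]1nc(nc2cnccc12)C1CCCC1)c1ccc(F)cc1.[Br-:7]`. N2 is a ring nitrogen with a second ring nitrogen on one side and a ring-fusion carbon on the other; the cyclopentyl group stands on the carbon beyond that second nitrogen. C6 is a methylene carbon that carries Br7 and a benzene ring bearing fluorine.

B: Which bonds change?

A: N2-C6 forms and C6-Br7 breaks. In the product N2 carries a positive formal charge, beside the bromide anion. In kind, the step is a displacement of halide from an alkyl halide by a pyridine-type nitrogen.

B: How high does the barrier lie, then? And is it one number or several, for one and the same saddle point?

A: Take the convention of the count: here the measure is gas-phase electronic energy, from the isolated molecules, where nothing else is named. The neural network potential OrbMol v2 supplied energies and geometries. On that footing this step has a barrier of 27.0 kcal/mol, in electronic energy, above the separated molecules. A single starting conformer stands behind the barrier.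

B: That is the bare electronic energy. What comes with free energy?

A: The treatment after Grimme places each vibration's entropy between that of a harmonic oscillator and that of a free rotor, the softer vibrations standing closer to the rotor, while zero-point energy and enthalpy stay harmonic. The same saddle point then shows a barrier of 41.6 kcal/mol, in free energy (low modes treated after Grimme, 298 K, 1 atm), above the separated molecules. Put as a shift, free energy in place of electronic energy raises the barrier counted from the separate molecules by 14.6 kcal/mol.

B: Now the other question: what if the count begins from the two partners held as a pair? How far apart do the two references lie?

A: Here the electronic barrier is 7.3 kcal/mol higher from the partners' complex than from the isolated molecules. The saddle point carries a barrier of 34.3 kcal/mol, in electronic energy, above the complex of the two partners.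

B: And the free energy on that reference?

A: There this step shows a barrier of 36.4 kcal/mol, in free energy, above the complex of both partners. The potential was trained to match ωB97M-V in def2-TZVPD.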